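How high is the barrier of `C1C[C:4](=[CH2:5])[C:1]1=[CH2:2].CCC[CH:8]=[O:9]>>CCC[C@H:8]1[CH2:2][C:1]2=[C:4](CC2)[CH2:5][O:9]1`, and what does that number become at other levels of theory?

C2 and C5 are methylene ends, joined by double bonds to C1 and C4, and C1 and C4 are neighbours in a four-membered ring. C8 is the carbonyl carbon of the aldehyde and carries a propyl group, and O9 is its oxygen. C2-C8 and C5-O9 are the two bonds that form, and they close a six-membered ring that contains O9. C1-C4 rises to a double bond inside the four-membered ring, while C2-C1, C4-C5 and C8-O9 each drop to a single bond.

The step drawn here, read from left to right, is a hetero-Diels-Alder reaction of a diene with a heterodienophile.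

From these structures one would weigh two effects on the barrier and two on the reaction energy. The forecaster reasoned that the rigid diene would lower the barrier. It reasoned that the unactivated carbonyl would raise it. The forecaster reasoned that the strong new carbon-oxygen bond would make the reaction more downhill, and that the double bond inside the four-membered ring would make it less so.

Unless the sentence names something else, read every energy as electronic energy at ωB97M-V/def2-TZVP on geometries from B3LYP-D3(BJ)/def2-SVP in the gas phase and every barrier as measured from the separated molecules. The path computed for this step runs through the exo saddle point, though the endo one is lower in energy.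

The saddle point of this step has a barrier that comes to 28.0 kcal/mol above the separated molecules, in electronic energy at ωB97M-V/def2-TZVP//B3LYP-D3(BJ)/def2-SVP in the gas phase. For this height, the blind forecast of 27.0 kcal/mol for the barrier in electronic energy above the separated molecules at ωB97M-V/def2-TZVP//B3LYP-D3(BJ)/def2-SVP in the gas phase came out 1.0 kcal/mol too low, which counts as a hit.

The same saddle point can also be taken through other levels. The barrier in electronic energy above the separated molecules in the gas phase, always with the saddle point and the minima on both sides as optimised at B3LYP-D3(BJ)/def2-SVP, comes to 22.4 kcal/mol at B3LYP-D3(BJ)/def2-SVP, 20.3 kcal/mol at PBE0-D3(BJ)/def2-SVP, 26.2 kcal/mol at ωB97X-D/def2-SVP and 28.0 kcal/mol at ωB97M-V/def2-TZVP. Stated as a shift, with B3LYP-D3(BJ)/def2-SVP as the reference, PBE0-D3(BJ)/def2-SVP//B3LYP-D3(BJ)/def2-SVP gives a barrier, counted from the separated molecules, that is 2.1 kcal/mol lower, in electronic energy in the gas phase. In the opposite sense, with B3LYP-D3(BJ)/def2-SVP as the reference, ωB97X-D/def2-SVP//B3LYP-D3(BJ)/def2-SVP gives a barrier, counted from the separated molecules, that is 3.8 kcal/mol higher, in electronic energy in the gas phase.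

What remains is where the step leads. The step ends with a reaction energy that comes to -23.0 kcal/mol between the separate, relaxed molecules of the two sides, in electronic energy at ωB97M-V/def2-TZVP//B3LYP-D3(BJ)/def2-SVP in the gas phase. The blind forecast of -15.0 kcal/mol for the reaction energy in electronic energy between the separate, relaxed molecules of the two sides at ωB97M-V/def2-TZVP//B3LYP-D3(BJ)/def2-SVP in the gas phase came out 8.0 kcal/mol too high. The path has a reaction energy that comes to -17.4 kcal/mol between the minima at the two ends of the path, in electronic energy at ωB97M-V/def2-TZVP//B3LYP-D3(BJ)/def2-SVP in the gas phase. The same path also has a reaction energy that comes to -15.1 kcal/mol between the minima at the two ends of the path, in electronic energy at B3LYP-D3(BJ)/def2-SVP in the gas phase.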